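`c1coc(/[CH:1]=[CH:3]/[CH:5]=[CH2:6])c1.CCC[CH:7]=[O:2]`

Both reactions pair butanal, `CCCC=O`, with a butadiene that bears one group on its end carbon C1: `[CH2:6]=[CH:5]/[CH:3]=[CH:1]/c1ccco1` carries a 2-furyl group there, and `[CH2:6]=[CH:5]/[CH:3]=[CH:1]/F` carries a fluoro group. The other end of each diene, C6, is a methylene end. The reaction of the 2-furyl member is drawn as `c1coc(/[CH:1]=[CH:3]/[CH:5]=[CH2:6])c1.CCC[CH:7]=[O:2]>>CCC[C@@H:7]1[CH2:6][CH:5]=[CH:3][C@@H:1](c2ccco2)[O:2]1`, and the fluoro member carries the same labels. The two reactions differ in this group alone, and it stands on an atom that gains a bond. C1-O2 forms at that atom, C6-C7 forms at the other end of the diene, and a ring of six atoms closes.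

The forecaster reasoned that the carbonyl of butanal would draw electron density from the diene. It reasoned that the outcome should depend on how well the diene would donate and how well the group on C1 would tolerate a partial positive charge. The forecaster argued that the 2-furyl ring should raise the diene's donor orbital and should spread that charge into the furan ring. The forecaster expected the fluoro group to lower the donor orbital and to leave C1 electron-poor where the oxygen would have to bond. The forecaster expected the 2-furyl member to have the lower barrier, and it expected a clear gap between the two.

Here the level is ωB97M-V/def2-TZVP//B3LYP-D3(BJ)/def2-SVP in the gas phase, energies are told in electronic energy and a barrier is measured from the separated molecules, save where something else is named. The blind forecast that the 2-furyl member would have the lower barrier does not hold: the barrier in electronic energy above the separated molecules at ωB97M-V/def2-TZVP//B3LYP-D3(BJ)/def2-SVP in the gas phase for the fluoro member, 24.4 kcal/mol, is lower than that for the 2-furyl member, 26.5 kcal/mol. As to the size of the gap, the blind forecast of 3.5 kcal/mol for the gap by which the 2-furyl member would lie below the other, both barriers taken in electronic energy above the separated molecules at ωB97M-V/def2-TZVP//B3LYP-D3(BJ)/def2-SVP in the gas phase, came out 5.6 kcal/mol too large. In the calculation, the barrier in electronic energy above the separated molecules at ωB97M-V/def2-TZVP//B3LYP-D3(BJ)/def2-SVP in the gas phase of the fluoro member lies 2.1 kcal/mol below that of the 2-furyl member. Both members also have a barrier from the geometry calculation, and the barrier in electronic energy above the separated molecules at B3LYP-D3(BJ)/def2-SVP in the gas phase for the fluoro member, 19.9 kcal/mol, is lower than that for the 2-furyl member, 21.4 kcal/mol.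

The next question concerns the bonds at each transition state. By bond order is meant the Wiberg bond order in the IAO basis, at B3LYP-D3(BJ)/def2-SVP. The changed group stands on C1. The bond to ask about next is C1-O2. The two members are about the same in the mean share of their change in bond order that the two forming bonds have made and the share of its change in bond order that C1-O2 has made, all at the transition state. Then comes C6-C7, at the methylene end of the diene. The share of its change in bond order that C6-C7 has made at the transition state of the fluoro member, 44%, is smaller than that at the transition state of the 2-furyl member, 55%. In the 2-furyl transition state taken alone, C6-C7 is further along than C1-O2 at the transition state of the 2-furyl member. The evenness of the two forming bonds can be put in a single figure. The synchronicity at the transition state of the 2-furyl member, 0.65, is smaller than that at the transition state of the fluoro member, 0.81.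

The fluoro member ends in `CCC[C@H]1CC=C[C@H](F)O1`, and the 2-furyl member ends in `CCC[C@@H]1CC=C[C@@H](c2ccco2)O1`. For the step as a whole, the reaction energy in electronic energy between the separate, relaxed molecules of the two sides at ωB97M-V/def2-TZVP//B3LYP-D3(BJ)/def2-SVP in the gas phase for the 2-furyl member, -24.1 kcal/mol, is higher than that for the fluoro member, -36.2 kcal/mol.

Does the share of its change in bond order made by C6-C7 at the transition state go along with the barrier here?

In this pair the lower barrier in electronic energy above the separated molecules at ωB97M-V/def2-TZVP//B3LYP-D3(BJ)/def2-SVP in the gas phase goes with the smaller share of its change in bond order that C6-C7 has made at the transition state.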